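What can be read off the drawings before any energy is asked for? Both reactants are four-membered rings, `COC(=O)C1=N[C@H](C)C1` and `C[C@@H]1CC(CC#N)=N1`. Each opens to a chain, `C=C(/N=C/C)C(=O)OC` from the first and `C=C(CC#N)/N=C/C` from the second. The labelled step for the methoxycarbonyl member is `COC(=O)[C:4]1=[N:9][C@H:2](C)[CH2:7]1>>COC(=O)[C:4](/[N:9]=[CH:2]/C)=[CH2:7]`, and the cyanomethyl member carries the same labels. The C7-C2 bond breaks. C7-C4 rises to a double bond, N9-C2 rises to a double bond, and C4-N9 drops to a single bond. C2 carries a methyl group in both members. The group that varies stands on C4, an atom with two of the bonds that change: C7-C4 and C4-N9. The methoxycarbonyl group joins C4 through its carbonyl carbon. The cyanomethyl group joins C4 through a saturated methylene, with the cyano group on that methylene.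

What should such a change do to the barrier? The forecaster reasoned that a saturated methylene would keep the cyano group from conjugating with C4. It reasoned that the ester carbonyl would accept the pi density spreading over C7, C4 and N9 as the ring opened. The forecaster judged that the conjugation already present in the reactant would offer a smaller gain. The forecaster expected the ester-bearing ring to open with the lower barrier and guessed the size of the gap as well.

The level is ωB97M-V/def2-TZVP//B3LYP-D3(BJ)/def2-SVP in the gas phase and the energies are given in electronic energy, unless something else is named; a barrier is counted from the reactant at its lowest located minimum. As to the order of the two members, the blind forecast that the methoxycarbonyl member would have the lower barrier holds: the barrier in electronic energy above the reactant at its lowest located minimum at ωB97M-V/def2-TZVP//B3LYP-D3(BJ)/def2-SVP in the gas phase for the cyanomethyl member, 34.9 kcal/mol, is higher than that for the methoxycarbonyl member, 33.6 kcal/mol. The blind forecast of 2.0 kcal/mol for the gap by which the methoxycarbonyl member would lie below the other, both barriers taken in electronic energy above the reactant at its lowest located minimum at ωB97M-V/def2-TZVP//B3LYP-D3(BJ)/def2-SVP in the gas phase, came out 0.7 kcal/mol too large, which counts as a hit. Set directly side by side, the barrier in electronic energy above the reactant at its lowest located minimum at ωB97M-V/def2-TZVP//B3LYP-D3(BJ)/def2-SVP in the gas phase of the methoxycarbonyl member lies 1.3 kcal/mol below that of the cyanomethyl member.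

What has to be known next is how each transition state looks at the reacting atoms. Charges are IAO charges and bond orders are Wiberg bond orders in the IAO basis, at B3LYP-D3(BJ)/def2-SVP. C7 is bonded directly to C4. What charge does C7 carry in each member? The charge on C7 at the transition state of the cyanomethyl member, -0.36 e, is more negative than that at the transition state of the methoxycarbonyl member, -0.33 e. C2 stands at the other end of the breaking bond, and the same question applies to it. The charge on C2 at the transition state of the cyanomethyl member, 0.07 e, and that at the transition state of the methoxycarbonyl member, 0.06 e, are about the same.

Where on the path does each saddle point stand? The transition state is central in both members.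

Where does the step end, once the chain is open and relaxed? The reaction energy in electronic energy between the separate, relaxed molecules of the two sides at ωB97M-V/def2-TZVP//B3LYP-D3(BJ)/def2-SVP in the gas phase for the methoxycarbonyl member, -4.9 kcal/mol, is lower than that for the cyanomethyl member, -3.7 kcal/mol.

One check remains: what do the two barriers look like at the level of the geometries themselves? The barrier in electronic energy above the reactant at its lowest located minimum at B3LYP-D3(BJ)/def2-SVP in the gas phase for the cyanomethyl member, 32.1 kcal/mol, is higher than that for the methoxycarbonyl member, 30.8 kcal/mol.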